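The bonds to be made and broken stand in the labelled reaction `C[C:2](=O)[O:7]/[C:4](C)=[CH:1]\[C:3](c1ccccn1)=[O:6]>>C[C:2](=O)[O:6]/[C:3](c1ccccn1)=[CH:1]\[C:4](C)=[O:7]`: O6-C2 forms and O7-C2 breaks. C2 is the carbonyl carbon of an acetyl group, and on both sides of the arrow it keeps its methyl group and its own carbonyl oxygen. The acetyl group thus passes from one oxygen of the chain to the other, and C2 is the one atom that changes its partner.

In the reactant, O7 is the ester oxygen on C4, and C4 also carries a methyl group and a double bond to C1. C1 bears a single hydrogen and links C4 to C3. C3 is a ketone carbon: it holds O6 as its carbonyl oxygen and carries a six-membered ring of five carbons and one nitrogen, joined through the ring carbon next to the nitrogen. The reactant is therefore an enol ester with a ketone at the far end of its carbon-carbon double bond.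

The loss of the acetyl group from O7 and its arrival on O6 exchange the roles of the two ends. C4-O7 rises to a double bond, and C4 becomes a ketone carbon bearing the methyl group. O6-C3 drops to a single bond, and O6 becomes the new ester oxygen. C3-C1 rises to a double bond and C1-C4 drops to a single bond, so the carbon-carbon double bond now lies on the side of C1 that carries the six-membered ring. One bond forms, one breaks and four change their order. The six-membered ring keeps its bonds as drawn, its nitrogen is bonded to no reacting atom, and no hydrogen changes its place. Reactant and product are isomers.

How high is the barrier to this acetyl transfer?

Energies are electronic, at B3LYP-D3(BJ)/def2-SVP; the barrier is counted from the minimum at the reactant end of the path; each number in a solvent rests on single points at the gas-phase geometries and is set against the gas phase; 0.5 kcal/mol or less counts as about the same. The calculation gives the transfer from O7 to O6 a barrier of 13.0 kcal/mol in the gas phase. In the conductor-like model acetonitrile leaves the barrier unchanged to the tenth of a kcal/mol and toluene leaves it unchanged to the tenth of a kcal/mol: both count as about the same as in the gas phase. In SMD acetonitrile lowers the barrier by 0.4 kcal/mol and toluene lowers it by 0.3 kcal/mol: both count as about the same as in the gas phase. Which of the two continuum models is used, the conductor-like one or SMD, moves the barrier by no more than 0.5 kcal/mol for either solvent. By charge is meant the IAO charge. The labelled atoms are the acetyl carbon C2, the oxygens O6 and O7, and the chain carbons C1, C3 and C4: at them O6-C2 forms, O7-C2 breaks, C3-C1 and C4-O7 rise to double bonds, and O6-C3 and C1-C4 drop to single bonds. At the transition state the labelled atoms bear 0.11 e more charge, signs aside, than at the reactant end of the path. Take 100 steps computed alike whose labelled atoms bear over 0.10 e more charge, signs aside, at the transition state: acetonitrile in the conductor-like model lowers the barrier in 62 of them, leaves it about the same in 21 and raises it in 17; this step is among the 21 with about the same barrier; in SMD acetonitrile leaves this step's barrier about the same.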